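`COc1ccc(/[CH:8]=[S+:5]/[O-:7])cc1.FC(F)(F)[C:9]#[CH:4]`

Two new bonds to make: C8-C4 and O7-C9. Nothing is marked as breaking outright, but C8-S5 drops to a single bond and C4-C9 drops to a double bond. The whole step as labelled: `COc1ccc(/[CH:8]=[S+:5]/[O-:7])cc1.FC(F)(F)[C:9]#[CH:4]>>COc1ccc([C@@H:8]2[S:5][O:7][C:9](C(F)(F)F)=[CH:4]2)cc1`.

One molecule is `COc1ccc(/[CH:8]=[S+:5]/[O-:7])cc1`. Its carbon C8 carries one hydrogen and a benzene ring, and it is double-bonded to S5. S5 holds O7, with the formal plus charge on S5 and the formal minus charge on O7. The benzene ring has a methoxy group para to C8. As drawn, this para-methoxyphenyl group stands trans to O7 across the double bond, and the hydrogen on C8 stands cis to O7.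

The other molecule is `FC(F)(F)[C:9]#[CH:4]`, trifluoropropyne. C4 is the terminal carbon of the triple bond and bears a hydrogen. C9 is the internal carbon and bears the trifluoromethyl group.

The product is `COc1ccc([C@@H:8]2[S:5][O:7][C:9](C(F)(F)F)=[CH:4]2)cc1`. It is a five-membered ring of three carbons, one sulfur and one oxygen, with the sulfur and oxygen as neighbours. Going round the ring: C8, S5, O7, C9, C4, then back to C8. The formal charges are gone, and S5 is neutral with two neighbours, C8 and O7. C8 keeps its hydrogen and its para-methoxyphenyl group, is now a saturated ring carbon, and is a stereocentre, drawn as one configuration. The trifluoromethyl group ends up on C9, which is the ring carbon attached to O7. The ring's one double bond lies between C9 and C4, and C4 keeps its hydrogen. So the two substituted ring carbons, C8 and C9, sit with C4 between them. No bond inside the methoxy group or the trifluoromethyl group changes.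

As drawn, this reaction is a 1,3-dipolar cycloaddition of a sulfine (a thiocarbonyl oxide) to an alkyne; a card of that class is counted over 44 such reactions that we have computed ourselves, each with a path that joins its two ends; all of them are computed here along the path that bonds the substituted carbon of the alkyne to the oxygen end of the dipole, and vary in the group trans to the oxygen on the thiocarbonyl S-oxide's hydrogen-bearing carbon and in the group on the triple bond; the card was counted without this reaction, of which the same holds. Energies are electronic energies at ωB97M-V/def2-TZVP//B3LYP-D3(BJ)/def2-SVP in the gas phase; a barrier counts from the separated molecules. The card's median barrier, 17.9 kcal/mol, serves as the estimate for this reaction; eight of ten of the card's barriers lie between 15.9 kcal/mol and 20.4 kcal/mol. The card's test on itself: each member is left out in turn and given the median of the others; the mean absolute error is 1.3 kcal/mol, and 75% of the estimates lie within two kcal/mol. Computed for this reaction itself, the barrier is 16.6 kcal/mol. This barrier lies inside the span in which eight of ten of the card's barriers lie. The estimate is 1.3 kcal/mol too high; this miss is about as large as the card's mean error, 1.3 kcal/mol. At the saddle point, for C8-C4 the card's middle eight tenths run from 2.06 Å to 2.24 Å; the median of all, 2.10 Å, is the estimate; the calculated length, 2.26 Å, lies 0.16 Å from it; for O7-C9 the card's middle eight tenths run from 2.13 Å to 2.42 Å; the median of all, 2.36 Å, is the estimate; the calculated length, 2.07 Å, lies 0.29 Å from it. The estimate has the two forming bonds the wrong way round: it makes O7-C9 the longer, the calculation C8-C4. By how far its bonds have changed, this is an early transition state.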